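The bonds to break carry their labels in this drawing: `CS[C@H]1C[C@@:8]2(C)[N:2]=[N:6][C@@H:5]1[N:3]=[N:7]2>>CS[C@H]1C[C:8](C)=[N:2][N:6]=[CH:5]1.[N:3]#[N:7]`. C8-N7 and N3-C5 break, and no bond forms between atoms that were apart in the starting material. That starting material is one molecule in which C8 and C5 are tied to each other by three separate links. One link is the double-bonded nitrogen pair N2 and N6, with N2 on C8 and N6 on C5. The second is the double-bonded nitrogen pair N3 and N7, with N7 on C8 and N3 on C5. The third is a two-carbon link, a methylene carbon on C8 and a carbon bearing a methylthio group and one hydrogen on C5. C8 also carries a methyl group, and C5 carries a hydrogen. As the two bonds break, N3 and N7 leave as a molecule of dinitrogen, and N7-N3 rises to a triple bond. In the ring left behind, C8-N2 rises to a double bond, C5-N6 rises to a double bond, and N6-N2 drops to a single bond. C8 now bears its methyl group and a double bond to N2; C5 bears its hydrogen and a double bond to N6. Of this reaction's class 37 reactions are computed by us and summarised on a card (the numbers of one class's reactions, counted together); each is, as drawn, a retro-Diels-Alder loss of dinitrogen from the bridged adduct of an azine and an alkene or allene; all of them start from the adduct of 3-methyl-1,2,4,5-tetrazine, pyridazine or a 1,2,4-triazine, and ethene, a monosubstituted alkene, an (E)-1,2-disubstituted alkene, a 1,1-disubstituted alkene or a cyclopropene; their size: 9 to 12 non-hydrogen atoms in all. The setting: electronic energy, ωB97M-V/def2-TZVP//B3LYP-D3(BJ)/def2-SVP, the gas phase; a barrier is measured from the minimum at the reactant end of the path. The card's barriers: median 10.0 kcal/mol; eight in ten from 8.8 kcal/mol to 11.4 kcal/mol. As an estimate for a member left out, the median of the others has a mean absolute error of 0.8 kcal/mol; for 92% of the members it lies within two kcal/mol. The other members' median gives this reaction 10.0 kcal/mol. The calculation on this reaction itself puts the barrier at 11.2 kcal/mol. That lies inside the span of the card's middle eight tenths. At 1.2 kcal/mol too low, the estimate's miss is larger than the card's mean error of 0.8 kcal/mol. The two breaking bonds go by length on the card: the shorter of each reaction with the shorter ones, the longer with the longer; at the saddle point, the card has the shorter breaking bond (N3-C5 here) between 1.79 Å and 1.82 Å in eight of ten reactions and estimates 1.81 Å; calculated: 1.79 Å; the card has the longer breaking bond (C8-N7 here) between 1.81 Å and 1.84 Å in eight of ten reactions and estimates 1.83 Å; calculated: 1.81 Å.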